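In `[CH2:8]=[CH:3][O:6][CH2:5]/[CH:2]=[CH:9]\COC` the reacting atoms are a chain of six: the vinyl carbons C8 and C3, the ether oxygen O6, the methylene carbon C5, and the alkene carbons C2 and C9. C9 carries a methoxymethyl group, cis to C5 across the double bond; the vinyl end bears only hydrogens. On the way to `[CH2:5]=[CH:2][C@@H:9]([CH2:8][CH:3]=[O:6])COC`, C8-C9 forms and O6-C5 breaks. C3-O6 rises to a double bond and C5-C2 rises to a double bond, while C8-C3 drops to a single bond and C2-C9 drops to a single bond. The reacting atoms form a ring of six atoms at the transition state, in a chair shape.

From the structures alone, the forecaster reasoned that the methoxymethyl group on C9 would change the barrier only slightly against an unsubstituted parent. It thought that the unsubstituted vinyl end would offer no acceleration. The cis double bond was expected to place the substituent pseudo-axially in the chair, and this should add a small penalty to the parent's value. For the reaction energy, the forecaster argued that the new carbonyl group would make the step release energy. It assumed that the unconjugated aldehyde would bring nothing beyond that gain.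

A convention is needed for what comes next: barriers are counted from the reactant at its lowest located minimum; unless something else is named they are given in electronic energy, in the gas phase, at ωB97M-V/def2-TZVP//B3LYP-D3(BJ)/def2-SVP. For this saddle point the calculation gives a barrier in electronic energy above the reactant at its lowest located minimum at ωB97M-V/def2-TZVP//B3LYP-D3(BJ)/def2-SVP in the gas phase that comes to 32.9 kcal/mol. On the height of the climb, the blind forecast of 30.0 kcal/mol for the barrier in electronic energy above the reactant at its lowest located minimum at ωB97M-V/def2-TZVP//B3LYP-D3(BJ)/def2-SVP in the gas phase lies 2.9 kcal/mol under the calculated value. The two sides are separated by a -18.6 kcal/mol reaction energy in electronic energy between the separate, relaxed molecules of the two sides at ωB97M-V/def2-TZVP//B3LYP-D3(BJ)/def2-SVP in the gas phase. The blind forecast of -18.0 kcal/mol for the reaction energy in electronic energy between the separate, relaxed molecules of the two sides at ωB97M-V/def2-TZVP//B3LYP-D3(BJ)/def2-SVP in the gas phase lies 0.6 kcal/mol over the calculated value and counts as a hit.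

The same saddle point can be quoted in other kinds of energy. With the zero-point energy, going from electronic energy to electronic energy with zero-point energy at B3LYP-D3(BJ)/def2-SVP in the gas phase lowers the barrier, counted from the reactant at its lowest located minimum, by 1.3 kcal/mol. As for the enthalpy, going from electronic energy to enthalpy at B3LYP-D3(BJ)/def2-SVP in the gas phase lowers the barrier, counted from the reactant at its lowest located minimum, by 1.8 kcal/mol. The free energy of activation is the difference in free energy between the transition state and the reactant, and it is the quantity that enters a rate expression. Here the computed value is a barrier in free energy (harmonic, 1 atm) above the reactant at its lowest located minimum at ωB97M-V/def2-TZVP//B3LYP-D3(BJ)/def2-SVP in the gas phase that comes to 32.9 kcal/mol. With the other treatment of the low modes one finds a barrier in free energy (low modes after Grimme, 1 atm) above the reactant at its lowest located minimum at ωB97M-V/def2-TZVP//B3LYP-D3(BJ)/def2-SVP in the gas phase that comes to 32.4 kcal/mol. The other standard state leaves a barrier in free energy (harmonic, 1 M) above the reactant at its lowest located minimum at ωB97M-V/def2-TZVP//B3LYP-D3(BJ)/def2-SVP in the gas phase that comes to 32.9 kcal/mol.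

The level of theory is a further choice: on the geometries optimised at B3LYP-D3(BJ)/def2-SVP, the saddle point's and those of the minima on both sides, the barrier in electronic energy above the reactant at its lowest located minimum in the gas phase comes to 28.2 kcal/mol at B3LYP-D3(BJ)/def2-SVP, 29.6 kcal/mol at B3LYP/6-31G(d), 29.3 kcal/mol at PBE0-D3(BJ)/def2-TZVP, 32.7 kcal/mol at ωB97X-D/6-311+G(d,p) and 32.9 kcal/mol at ωB97M-V/def2-TZVP. Against the level of the geometry, in electronic energy in the gas phase, the change from B3LYP-D3(BJ)/def2-SVP to ωB97X-D/6-311+G(d,p)//B3LYP-D3(BJ)/def2-SVP raises the barrier, counted from the reactant at its lowest located minimum, by 4.5 kcal/mol. The medium is the remaining choice. In the one solvent, going from the gas phase to the SMD (solvation model based on density) continuum model of toluene at B3LYP-D3(BJ)/def2-SVP, in electronic energy, moves the barrier, counted from the reactant at its lowest located minimum, by 0.5 kcal/mol, which counts as about the same. For the other, going from the gas phase to the SMD (solvation model based on density) continuum model of acetonitrile at B3LYP-D3(BJ)/def2-SVP, in electronic energy, lowers the barrier, counted from the reactant at its lowest located minimum, by 1.1 kcal/mol.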